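Look with me at what is drawn: `Clc1ccc(COc2cccc([C:6](n3ccnc3)=[CH2:7])c2)cc1.C[C:8](C)C>>C[C:8](C)(C)[CH2:7][C:6](c1cccc(OCc2ccc(Cl)cc2)c1)n1ccnc1`. What sits on the reacting atoms? You see C6 carrying two rings, an imidazole ring bonded through nitrogen and a benzene ring whose meta position bears an ether oxygen with a chlorobenzyl group. Next to it, C7 is a methylene carbon with two hydrogens, joined to C6 by a double bond. C8 is the radical centre of the tert-butyl radical and holds three methyl groups. The drawing shows an addition of a carbon radical at the methylene carbon of a vinyl arene. Which bonds change? C7-C8 forms, and C7-C6 falls to a single bond. In the product, C6 is the radical centre, and it keeps both rings. What do you ask now? How close do C7 and C8 come at the saddle point, how much has C7-C6 stretched there, and what is the barrier? The optimised transition state has C7-C8 at 2.31 Å in the transition structure and a C7-C6 distance of 1.36 Å at the transition state. Set that beside C7-C6 measuring 1.33 Å at the path's reactant end and a C7-C6 distance of 1.50 Å in the path's last minimum. For the new bond you find a C7-C8 length of 1.56 Å at the product end of the path. Now you need energies: values are gas-phase electronic energy, counted from the complex of the two partners. The origin of geometries and energies is OrbMol v2, a neural network potential. How high, then? The calculation yields a barrier of 6.0 kcal/mol. The step closes with a -26.0 kcal/mol reaction energy from start to end of the path. Only one starting conformer and arrangement of the partners was followed. The potential approximates ωB97M-V/def2-TZVPD.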